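`[F:2][C:3][F:9].CC[C:1]#[C:4]COC`

What has to happen to C3-C1, C3-C4 and C1-C4 in `[F:2][C:3][F:9].CC[C:1]#[C:4]COC>>CC[C:1]1=[C:4](COC)[C@@:3]1([F:2])[F:9]`? The step drawn here, read from left to right, is an addition of a singlet carbene to an alkyne (a cyclopropene forms). C3-C1 and C3-C4 are the two bonds that form, and both are new on the product side. C1-C4 is a triple bond in the reactant and drops to a double bond in the product; no drawn bond breaks outright. One reactant is difluorocarbene, `[F:2][C:3][F:9]`: a neutral carbon, C3, that carries the fluorine atoms F2 and F9 and has no other partner. The other reactant, `CC[C:1]#[C:4]COC`, is an open-chain alkyne with an ether oxygen in one of its side chains. Its alkyne carbons are C1 and C4. An ethyl group stands on C1, and a methoxymethyl group stands on C4, with its methylene carbon joining C4 to the oxygen. The product, `CC[C:1]1=[C:4](COC)[C:3]1([F:2])[F:9]`, is the one molecule on the right-hand side, and it holds a three-membered ring. C1, C3 and C4 are the members of that ring. In the product C3 has four bonded partners: F2, F9, C1 and C4. The energies are electronic, in the gas phase; each reaction energy is taken between the separate, relaxed molecules of the two sides; the geometries come from B3LYP-D3(BJ)/def2-SVP and stay the same at both levels. The reaction energy of this step is -58.5 kcal/mol at B3LYP-D3(BJ)/def2-SVP, -52.3 kcal/mol at ωB97M-V/def2-TZVP: the reaction energy shifts by +6.2 kcal/mol. Over 239 counted steps of this class, the shift has its median at +6.1 kcal/mol; +5.0 kcal/mol to +7.3 kcal/mol holds eight of ten; among those counted, this step lies inside that span. On a further step of the class, add 6.1 kcal/mol to the value at B3LYP-D3(BJ)/def2-SVP, and the result estimates its reaction energy at ωB97M-V/def2-TZVP, allowing 1.2 kcal/mol, that span's farthest reach from its median; that margin is on the change of level alone. On this step: -58.5 kcal/mol plus 6.1 kcal/mol gives -52.4 kcal/mol; at ωB97M-V/def2-TZVP the calculation gives -52.3 kcal/mol; 0.1 kcal/mol apart, inside the margin.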